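Bonds to make and break, read straight off `CC(=O)[CH:9]=[N+:1]=[N-:2].CCO[C:5](C)=[CH2:7]>>CCO[C@@:5]1(C)[C@H:9](C(C)=O)[N:1]=[N:2][CH2:7]1`: C9-C5 and N2-C7 are the new ones on the product side, and no bond is gone outright.

As drawn, from left to right, this step is a 1,3-dipolar cycloaddition of a diazo compound to an alkene.

Left side, the diazo compound `CC(=O)[CH:9]=[N+:1]=[N-:2]`: C9 carries one hydrogen and an acetyl group and is double-bonded to N1. N1 bears the formal plus charge, and N2, the terminal nitrogen, bears the formal minus charge. Left side, the alkene `[CH2:7]=[C:5](C)OCC`: C5 carries an ethoxy group and a methyl group, and C7 is the methylene end. C9-N1 drops to a single bond, and C5-C7 drops to a single bond.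

The right side is one molecule, `CCO[C@:5]1(C)[CH2:7][N:2]=[N:1][C@H:9]1C(C)=O`: a ring of five atoms, running C5, C9, N1, N2, C7 and back to C5. Both nitrogens are formally neutral there and are joined by a double bond. On the ring, C5 holds the ethoxy and methyl groups, C9 holds its hydrogen and the acetyl group, and C7 holds two hydrogens. C5 and C9 are both drawn as stereocentres, each with a defined configuration.

One set of geometries, optimised at B3LYP-D3(BJ)/def2-SVP, serves both levels; the energies are electronic, in the gas phase; reaction energies are differences between the separate, relaxed molecules of the two sides. At M06-2X/def2-TZVP this step's reaction energy is -19.6 kcal/mol; at ωB97M-V/def2-TZVP it is -24.3 kcal/mol, a shift of -4.7 kcal/mol. Among the 719 steps counted for this class, the shift has its median at -4.3 kcal/mol; -4.9 kcal/mol to -3.6 kcal/mol holds eight of ten; this step, one of those counted, lies inside that span. With a further step of this class in hand, take 4.3 kcal/mol off the value at M06-2X/def2-TZVP, and the result estimates its reaction energy at ωB97M-V/def2-TZVP, with a margin of 0.7 kcal/mol, that span's farthest reach from its median; it is the shift's spread that the margin measures: how near either level comes to the true value is another matter. Applied to this step, the rule turns -19.6 kcal/mol into -23.9 kcal/mol (less 4.3 kcal/mol), where ωB97M-V/def2-TZVP gives -24.3 kcal/mol, a gap of 0.4 kcal/mol, inside the margin.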